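`C[C:2](=O)[NH:8]/[C:5](O)=[CH:9]\C`

At the saddle point the reacting atoms C2, N8, C5 and C9 form a ring of four atoms, and all the bonds that change lie within it. The starting structure is `C[C:2](=O)[NH:8]/[C:5](O)=[CH:9]\C`. In it N8 carries a hydrogen and stands between two carbons: C2, the carbonyl carbon of an acetyl group, and C5, which bears a hydroxyl group and is drawn with a double bond to C9. C9 in turn carries a hydrogen and a methyl group. The product is `[H]/[N:8]=[C:5](\O)[CH:9](C)[C:2](C)=O`. Here the acetyl group is attached to C9, and N8 keeps its hydrogen but is bonded to C5 alone.

Reading one structure against the other gives the bookkeeping of the step. C2-C9 forms, which joins the acetyl carbon to the carbon at the other end of the chain N8, C5, C9. N8-C2 breaks, which releases the acetyl group from nitrogen. N8-C5 rises to a double bond. C5-C9 drops to a single bond. No hydrogen changes its place, and the hydroxyl group stays on C5 throughout. The whole event is thus the passage of an acetyl group from N8 to C9 across the three-atom unit that links them, written in full as `C[C:2](=O)[NH:8]/[C:5](O)=[CH:9]\C>>[H]/[N:8]=[C:5](\O)[CH:9](C)[C:2](C)=O`.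

How high is the barrier for such a passage through a ring of four atoms? And how does the number depend on the level at which the energy is evaluated? The saddle point and the minima on both sides were optimised at B3LYP-D3(BJ)/def2-SVP, and the other levels are single points on those structures. For everything that comes next, energies are given in electronic energy at B3LYP-D3(BJ)/def2-SVP in the gas phase, unless something else is named, and a barrier is counted from the minimum at the reactant end of the path.

At the geometry's own level the acetyl shift has a 64.1 kcal/mol barrier in electronic energy above the minimum at the reactant end of the path at B3LYP-D3(BJ)/def2-SVP in the gas phase. Taking the remaining levels one after another, the same passage of C2 from N8 to C9 comes out with a 65.6 kcal/mol barrier in electronic energy above the minimum at the reactant end of the path at B3LYP/def2-SVP//B3LYP-D3(BJ)/def2-SVP in the gas phase. The next level assigns the step a 64.2 kcal/mol barrier in electronic energy above the minimum at the reactant end of the path at M06-2X/def2-TZVP//B3LYP-D3(BJ)/def2-SVP in the gas phase. The remaining level yields a 62.7 kcal/mol barrier in electronic energy above the minimum at the reactant end of the path at ωB97M-V/def2-TZVP//B3LYP-D3(BJ)/def2-SVP in the gas phase.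

What separates the two ends of the path? The geometry's own level gives a 10.4 kcal/mol reaction energy in electronic energy between the minima at the two ends of the path at B3LYP-D3(BJ)/def2-SVP in the gas phase. Next stands an 11.9 kcal/mol reaction energy in electronic energy between the minima at the two ends of the path at B3LYP/def2-SVP//B3LYP-D3(BJ)/def2-SVP in the gas phase. Then comes a 6.6 kcal/mol reaction energy in electronic energy between the minima at the two ends of the path at M06-2X/def2-TZVP//B3LYP-D3(BJ)/def2-SVP in the gas phase. The series closes with a 4.9 kcal/mol reaction energy in electronic energy between the minima at the two ends of the path at ωB97M-V/def2-TZVP//B3LYP-D3(BJ)/def2-SVP in the gas phase.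

The shifts of the barrier against the geometry's own level come in the same order. Going from B3LYP-D3(BJ)/def2-SVP to B3LYP/def2-SVP//B3LYP-D3(BJ)/def2-SVP, in electronic energy in the gas phase, raises the barrier, counted from the minimum at the reactant end of the path, by 1.5 kcal/mol. Going from B3LYP-D3(BJ)/def2-SVP to M06-2X/def2-TZVP//B3LYP-D3(BJ)/def2-SVP, in electronic energy in the gas phase, moves the barrier, counted from the minimum at the reactant end of the path, by 0.1 kcal/mol, which counts as about the same. Going from B3LYP-D3(BJ)/def2-SVP to ωB97M-V/def2-TZVP//B3LYP-D3(BJ)/def2-SVP, in electronic energy in the gas phase, lowers the barrier, counted from the minimum at the reactant end of the path, by 1.4 kcal/mol.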